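What sits on the reacting atoms? The reaction as drawn is `COC(=O)[c:4]1c(=O)o[cH:7][cH:3][cH:6]1.COC(=O)O[CH:1]=[CH2:9]>>COC(=O)O[C@@H:1]1[C@@:4]2(C(=O)OC)C(=O)O[C@H:7]([CH:3]=[CH:6]2)[CH2:9]1`. C4 carries the ester group and stands next to the lactone carbonyl, while C7 is bonded to the ring oxygen. On the alkene, C1 carries the carbonate oxygen and C9 is a methylene end. Two bonds must form, C4-C1 and C7-C9. C1-C9, C4-C6 and C3-C7 drop to single bonds, and C6-C3 rises to a double bond.

The step drawn here, read from left to right, is a Diels-Alder reaction of a 2-pyrone with an alkene.

What could be foreseen from the structures? The forecaster reasoned that the ester and the lactone carbonyl should lower the vacant frontier orbital of the ring, and that the carbonate oxygen should raise the filled orbital of the alkene. That polarisation should ease the climb. The forecaster judged pyrones reluctant dienes, and it expected the alkene to be only moderately rich. The forecaster expected the quaternary centre at C4 to add some cost. For the balance of the step, the forecaster reasoned that trading two pi bonds for two sigma bonds should release energy, and that the stabilisation lost by the pyrone and the tension of the bicycle should give part of it back.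

Before any height means anything, the convention must be fixed: barriers are counted from the separated molecules; unless something else is named they are given in electronic energy, in the gas phase, at ωB97M-V/def2-TZVP//B3LYP-D3(BJ)/def2-SVP. The calculation finds a 15.5 kcal/mol barrier in electronic energy above the separated molecules at ωB97M-V/def2-TZVP//B3LYP-D3(BJ)/def2-SVP in the gas phase. The blind forecast of 24.0 kcal/mol for the barrier in electronic energy above the separated molecules at ωB97M-V/def2-TZVP//B3LYP-D3(BJ)/def2-SVP in the gas phase came out 8.5 kcal/mol too high.

Is that the barrier, though, or one version of it? With zero-point energy, the step has a 17.2 kcal/mol barrier in electronic energy with zero-point energy above the separated molecules at ωB97M-V/def2-TZVP//B3LYP-D3(BJ)/def2-SVP in the gas phase. In enthalpy it shows a 16.3 kcal/mol barrier in enthalpy above the separated molecules at ωB97M-V/def2-TZVP//B3LYP-D3(BJ)/def2-SVP in the gas phase. Free energy in its harmonic form brings a 32.4 kcal/mol barrier in free energy (harmonic, 1 atm) above the separated molecules at ωB97M-V/def2-TZVP//B3LYP-D3(BJ)/def2-SVP in the gas phase.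

The treatment of low modes after Grimme gives each vibration an entropy between that of a harmonic oscillator and that of a free rotor, closer to the rotor the softer the vibration, while zero-point energy and enthalpy stay harmonic. That treatment yields a 32.6 kcal/mol barrier in free energy (low modes after Grimme, 1 atm) above the separated molecules at ωB97M-V/def2-TZVP//B3LYP-D3(BJ)/def2-SVP in the gas phase.

The standard state still has to be named. The harmonic route then arrives at a 30.5 kcal/mol barrier in free energy (harmonic, 1 M) above the separated molecules at ωB97M-V/def2-TZVP//B3LYP-D3(BJ)/def2-SVP in the gas phase. With the low modes treated after Grimme, the step has a 30.7 kcal/mol barrier in free energy (low modes after Grimme, 1 M) above the separated molecules at ωB97M-V/def2-TZVP//B3LYP-D3(BJ)/def2-SVP in the gas phase.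

How much hangs on the method? With the saddle point and the minima on both sides kept as optimised at B3LYP-D3(BJ)/def2-SVP, the barrier in electronic energy above the separated molecules in the gas phase comes to 9.3 kcal/mol at B3LYP-D3(BJ)/def2-SVP, 22.6 kcal/mol at B3LYP/6-31G(d), 9.8 kcal/mol at B3LYP-D3(BJ)/6-31G(d), 12.8 kcal/mol at ωB97X-D/def2-SVP and 15.5 kcal/mol at ωB97M-V/def2-TZVP. Each alternative can also be read as a step away from the level of the geometry. Going from B3LYP-D3(BJ)/def2-SVP to B3LYP/6-31G(d)//B3LYP-D3(BJ)/def2-SVP, in electronic energy in the gas phase, raises the barrier, counted from the separated molecules, by 13.3 kcal/mol. Going from B3LYP-D3(BJ)/def2-SVP to B3LYP-D3(BJ)/6-31G(d)//B3LYP-D3(BJ)/def2-SVP, in electronic energy in the gas phase, moves the barrier, counted from the separated molecules, by 0.4 kcal/mol, which counts as about the same. Going from B3LYP-D3(BJ)/def2-SVP to ωB97X-D/def2-SVP//B3LYP-D3(BJ)/def2-SVP, in electronic energy in the gas phase, raises the barrier, counted from the separated molecules, by 3.5 kcal/mol.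

Where does the step lead? The path ends with a reaction energy in electronic energy between the minima at the two ends of the path at ωB97M-V/def2-TZVP//B3LYP-D3(BJ)/def2-SVP in the gas phase that comes to -22.1 kcal/mol. The same path also shows a reaction energy in electronic energy between the minima at the two ends of the path at B3LYP-D3(BJ)/def2-SVP in the gas phase that comes to -13.8 kcal/mol. The overall balance shows a reaction energy in electronic energy between the separate, relaxed molecules of the two sides at ωB97M-V/def2-TZVP//B3LYP-D3(BJ)/def2-SVP in the gas phase that comes to -32.7 kcal/mol. The blind forecast of -17.0 kcal/mol for the reaction energy in electronic energy between the separate, relaxed molecules of the two sides at ωB97M-V/def2-TZVP//B3LYP-D3(BJ)/def2-SVP in the gas phase came out 15.7 kcal/mol too high.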